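Picture what the forecaster could see, and what not. It saw the drawn reaction `[H]/[N:4]=[CH:9]/[C:1](N)(CC(C)C)[CH3:2]>>[NH2+:4]=[CH-:9].CC(C)C[C:1](N)=[CH2:2]`, the four bonds that change, and the method and medium. It saw no number from the calculation.

Read the structures yourself. In the reactant `[H]/[N:4]=[CH:9]/[C:1](N)(CC(C)C)[CH3:2]`, C1 carries an amino group, an isobutyl group, the methyl carbon C2 and the imine carbon C9. C9 is doubly bonded to N4. What has to change? H2 sits on C2 in the reactant and on N4 in the product, so C2-H2 breaks and N4-H2 forms. C1-C9 breaks, and two molecules result: `[NH2+:4]=[CH-:9]` and `CC(C)C[C:1](N)=[CH2:2]`. In the second of them C1-C2 rises to a double bond. How many atoms make up the reacting ring? Five: C1, C2, H2, N4 and C9.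

Now the reasoning from the structures alone. The forecaster reasoned that the amino lone pair would support positive character on C1 as the bond to C9 stretched. The forecaster thought that the small fragment was the costly part, because the hydrogen would sit on nitrogen and leave a formal negative charge on carbon with no substituent to steady it. It reasoned that the product side should therefore lie high in energy, and that the transition state should look like the products. The forecaster pictured the link from C1 to C9 as largely gone and the new bond from nitrogen to hydrogen as close to made. It expected the cost of the charged fragment to be paid before the top, so that the barrier should exceed that of ordinary fragmentations of this kind.

What does the saddle point look like? The calculation gives lengths of 1.27 Å for N4-H2 and 2.43 Å for C1-C9 and 1.43 Å for C2-H2 at the transition state. For what comes next you need a convention: bond orders are Wiberg bond orders in the IAO basis and charges are IAO charges, at B3LYP-D3(BJ)/def2-SVP on the data set's geometries. On the hydrogen and its two partners: C2-H2 has made 58% of its change in bond order at the transition state, and N4-H2 has made 54% of its change in bond order. The calculation adds that at the transition state, C2-H2 and N4-H2 are about equally far along. On the carbon-carbon bond that breaks: C1-C9 has made 72% of its change in bond order at the transition state. The bond that becomes the alkene appears as C1-C2 with a bond order of 1.34. Where does the charge sit? The calculation puts -0.26 e on C9 and 0.21 e on C1. As an overall figure: on average the three forming and breaking bonds stand at 61% of their change in bond order.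

How high is it? A word on conventions: unless something else is named, an energy here is an electronic energy at B3LYP-D3/TZVP in the gas phase, and a barrier is counted from the reactant as the data set optimised it on its own. Bond orders and charges are ours, at B3LYP-D3(BJ)/def2-SVP on the geometries of the RGD1 data set; the energies are that set's own, at B3LYP-D3/TZVP; the set assigned the saddle point to this reaction with a trained classifier, and it reports no path followed from it at a DFT level. The calculation gives a barrier of 72.4 kcal/mol in electronic energy at B3LYP-D3/TZVP in the gas phase (above the reactant as the data set optimised it on its own). For the two sides it gives a reaction energy of 54.4 kcal/mol in electronic energy at B3LYP-D3/TZVP in the gas phase (between the molecules of the two sides, each as the data set optimised it on its own). For the way back it gives a reverse barrier in electronic energy at B3LYP-D3/TZVP in the gas phase (above the separate products, each as the data set optimised it on its own) that comes to 18.1 kcal/mol.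

Now the verdicts, item by item. On the height: the blind forecast of 62.0 kcal/mol for the barrier in electronic energy at B3LYP-D3/TZVP in the gas phase (above the reactant as the data set optimised it on its own) lies 10.4 kcal/mol under the calculated value. On the position of the saddle point: the blind forecast that the transition state would be late holds: the transition state is late. On the new bond to hydrogen: the blind forecast of 1.25 Å for N4-H2 at the transition state is 0.02 Å shorter than the calculated value and counts as a hit. On the carbon-carbon separation: the forecast of 2.30 Å for C1-C9 is 0.13 Å shorter than the calculated value and counts as a hit.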